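Here is the step on the board, `c1n[cH:3][n:5][n:8][cH:1]1.COc1ccc(C[C:7]#[CH:2])cc1>>COc1ccc(C[c:7]2[cH:3]nc[cH:1][cH:2]2)cc1.[N:8]#[N:5]`: C1-C2 and C3-C7 have to form, and C1-N8 and N5-C3 have to break. N5 and N8 stay bonded to each other and leave as dinitrogen. As drawn, from left to right, this step is a Diels-Alder reaction of a triazine or pyridazine with an alkyne in which dinitrogen leaves in the same kinetic step. From the saddle point the path followed at this level leads down to the aromatic ring and dinitrogen and passes the bicyclic adduct's geometry without stopping at a minimum.

Let us name the two molecules: partner A is `c1[cH:1][n:8][n:5][cH:3]n1`, which bears C1, C3, N5 and N8, and partner B is `[CH:2]#[C:7]Cc1ccc(OC)cc1`, which bears C2 and C7. Now we look at what sits on the reacting atoms. In partner A, C1 and C3 each carry a hydrogen. The other ring neighbour of C1 is a carbon, and the other ring neighbour of C3 is a nitrogen. In partner B, C2 carries a hydrogen, and C7 carries the methylene group that leads to the methoxyphenyl ring. Neither molecule has two matching ends, then. Do the two new bonds keep pace with each other? Do the two old ones? Does anything break before the new bonds have got going? And which partner gives electrons?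

The bond orders are of Wiberg's kind, in the IAO basis and the charges are IAO charges, at B3LYP-D3(BJ)/def2-SVP. In partner A, the two carbon-nitrogen bonds that must go begin with a C1-N8 distance of 1.33 Å at the reactant end of the path and an N5-C3 distance of 1.33 Å. The saddle point has lengths of 2.12 Å for C1-C2 and 2.23 Å for C3-C7 and 1.38 Å for C1-N8 and 1.38 Å for N5-C3 at the transition state. How far has everything come, and where between the two ends of the path does the saddle point lie? On average the four forming and breaking bonds stand at 20% of their change in bond order, and the transition state is early.

Which of the new bonds has come further? C1-C2 and C3-C7 are about equally far along at the transition state, and along the path C1-C2 and C3-C7 change together. And the pair that breaks? C1-N8 and N5-C3 are about equally far along at the transition state, and along the path C1-N8 and N5-C3 change together. Now we take making against breaking. Along the path C1-C2 changes before C1-N8, and along the path C3-C7 changes before N5-C3. What shape does that give the whole path? The path runs in two stages through a single transition state, with no minimum between them.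

Next, the electrons. Partner B has given up 0.07 e of charge at the transition state, and partner A has taken up 0.07 e of charge at the transition state. The frontier orbitals give the same direction: the gap from the HOMO of partner B to the LUMO of partner A at B3LYP-D3(BJ)/def2-SVP, 3.8 eV, is smaller than the gap from the HOMO of partner A to the LUMO of partner B at B3LYP-D3(BJ)/def2-SVP, 6.3 eV.

How high is the climb? The level is ωB97M-V/def2-TZVP//B3LYP-D3(BJ)/def2-SVP in the gas phase, the energies are given in electronic energy and a barrier is counted from the complex of the two partners, unless something else is named. The calculation gives a barrier that comes to 30.9 kcal/mol in electronic energy above the complex of the two partners at ωB97M-V/def2-TZVP//B3LYP-D3(BJ)/def2-SVP in the gas phase. What does it cost to bend each partner into shape? The electronic distortion energy of partner A at B3LYP-D3(BJ)/def2-SVP in the gas phase, 21.9 kcal/mol, is larger than that of partner B, 12.8 kcal/mol. The balance with the attraction between them runs from a different zero: the 21.9 kcal/mol of electronic energy to distort partner A, the 12.8 kcal/mol of electronic energy to distort partner B and the electronic interaction energy of -16.9 kcal/mol between them add up to the barrier of 17.8 kcal/mol in electronic energy above the separated molecules at B3LYP-D3(BJ)/def2-SVP in the gas phase. Where does the step end? It ends with a reaction energy of -94.9 kcal/mol in electronic energy between the minima at the two ends of the path at ωB97M-V/def2-TZVP//B3LYP-D3(BJ)/def2-SVP in the gas phase.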